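`C[C:1](C)=[CH:7]/[C:3](O)=[N:9]\O`

Four atoms make up the ring in which everything happens: C1, C7, C3 and N9. In the reactant `C[C:1](C)=[CH:7]/[C:3](O)=[N:9]\O` they form an open chain. C1 carries two methyl groups and is doubly bonded to C7. C7 is singly bonded to C3, which bears a hydroxyl group. C3 is doubly bonded to N9, which bears a hydroxyl group of its own.

In the product `C[C:1]1(C)[N:9](O)[C:3](O)=[CH:7]1` the chain has become a ring of four members. The ends of the chain are joined, so C1-N9 forms. As drawn, C1-C7 drops to a single bond, C3-C7 rises to a double bond, and C3-N9 drops to a single bond. Only one bond is new; nothing breaks.

What is open? How far apart are C1 and N9 where the bond changes start, and what does the molecule cost in energy there? Where on the way does the transition state lie, and how high? Does the path run through in one go, or does it pause?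

Two conventions come before any number. For the bonding, the bond orders are of Wiberg's kind, in the IAO basis and the charges are IAO charges. For the energies, unless something else is named, an energy here is an electronic energy at B3LYP-D3(BJ)/def2-SVP in the gas phase, and a barrier is counted from the minimum at the reactant end of the path.

The place to look at the start is the gap between the two chain ends, the carbon with the two methyl groups and the nitrogen with its hydroxyl group. In the calculation, 3% into the stretch of the path in which the bonds change, the electronic energy at B3LYP-D3(BJ)/def2-SVP in the gas phase stands at 43.9 kcal/mol above the minimum at the reactant end of the path; C1-N9 is 2.64 Å long (bond order 0.10).

Next comes the question of how the path is built. The computed profile has a plain answer: the path runs in one stage.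

Where, then, is the top? Following the same gap between the chain ends onward, the transition state comes at 46% of the stretch of the path in which the bonds change. What does the new bond look like there? At the saddle point of the optimised path, 46% into the stretch of the path in which the bonds change, the electronic energy at B3LYP-D3(BJ)/def2-SVP in the gas phase stands at 61.4 kcal/mol above the minimum at the reactant end of the path; C1-N9 is 2.27 Å long (bond order 0.45).

How does that place compare with the progress of the new bond itself? By its bond order, C1-N9 is half changed at 48% of the stretch of the path in which the bonds change. As a verdict on the saddle point, judged by how far the bond changes have come, the transition state is central.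

Beyond the top the thing to watch is still the distance from C1 to N9, now on the product side of the path. There, 76% into the stretch of the path in which the bonds change, the electronic energy at B3LYP-D3(BJ)/def2-SVP in the gas phase stands at 52.0 kcal/mol above the minimum at the reactant end of the path; C1-N9 is 1.96 Å long (bond order 0.71).

What remains is the height of the step as a whole. The ring closure has a barrier of 61.4 kcal/mol in electronic energy above the minimum at the reactant end of the path at B3LYP-D3(BJ)/def2-SVP in the gas phase. A second energy on the same geometries yields a barrier of 64.2 kcal/mol in electronic energy above the minimum at the reactant end of the path at ωB97M-V/def2-TZVP//B3LYP-D3(BJ)/def2-SVP in the gas phase.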